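`CCC[C@H:7]1[CH2:1][C:3](=O)[O:6]1>>CCC[CH:7]=[CH2:1].O=[C:3]=[O:6]`

`O=[C:3]1[CH2:1][C@@H:7](C2CC2)[O:6]1>>O=[C:3]=[O:6].C1CC1[CH:7]=[CH2:1]`

Each of the two reactions drawn here, read from left to right, is a loss of carbon dioxide from a beta-lactone ([2+2] cycloreversion to an alkene).

The propyl member and the cyclopropyl member share the same four-membered lactone ring. In each ring, C3 is the carbonyl carbon, O6 is the ring oxygen joined to C3 and C7, and C1 is a methylene carbon lying between C3 and C7. Both reactions break the same two ring bonds, C1-C3 and C7-O6. C1-C7 rises to a double bond, and O6-C3 rises to a double bond. The one change in the drawing is the group on C7, an atom that loses a bond: a propyl group in the propyl member and a cyclopropyl group in the cyclopropyl member. Each group is joined directly to C7, and no bond inside it is made or broken. Each reaction yields carbon dioxide and a terminal alkene, with C1 as its methylene end and the varied group still on C7.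

The kind of energy and the medium stay the same throughout: electronic energy, in the gas phase; for either member a barrier is the height above the reactant at its lowest located minimum; no structure is optimised anew for either level: the geometries are those of B3LYP-D3(BJ)/def2-SVP; gaps of 1.0 kcal/mol or less are left uncalled.

At B3LYP/def2-SVP the calculation gives 36.8 kcal/mol for the propyl member and 33.4 kcal/mol for the cyclopropyl member; the cyclopropyl member's is the lower by 3.4 kcal/mol.

The propyl member's barrier stands at 36.0 kcal/mol and the cyclopropyl member's at 33.3 kcal/mol at B3LYP-D3(BJ)/def2-SVP, a gap of 2.7 kcal/mol with the cyclopropyl member as the lower.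

The barriers move by -0.8 kcal/mol for the propyl member and by -0.1 kcal/mol for the cyclopropyl member between B3LYP/def2-SVP and B3LYP-D3(BJ)/def2-SVP: the gap (the cyclopropyl member's barrier less the propyl member's) goes from -3.4 kcal/mol to -2.7 kcal/mol and so moves by 0.7 kcal/mol.

Over 196 counted pairs, made of 106 reactions of this class, 0.7 kcal/mol is the median size of a barrier's move and 0.2 kcal/mol that of a gap's; eight of ten gaps move by 0.4 kcal/mol or less; of the 147 pairs whose gap is called at B3LYP/def2-SVP, the order is kept at B3LYP-D3(BJ)/def2-SVP by 144, turned round by none and too close to call for 3; this pair is one of those counted.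

As for a further pair of this class, what the gap is at B3LYP/def2-SVP serves as the estimate at B3LYP-D3(BJ)/def2-SVP, and 0.4 kcal/mol is what eight of ten keep within; the barriers themselves move at least twice as far: 0.7 kcal/mol in the median against 0.2 kcal/mol; these numbers are on the change of level alone, not on how true either level is.

Here the gap moves by 0.7 kcal/mol and so lies beyond the 0.4 kcal/mol that eight of ten keep; the cyclopropyl member has the lower barrier at B3LYP/def2-SVP and at B3LYP-D3(BJ)/def2-SVP alike: the order holds.

How often such an estimate holds was counted on some computed cases of the class; for further cases it may hold less often.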